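Which bonds form and break in the two reactions drawn below, and what does the calculation give for each of them? `[H]/[O+:1]=[C-:11]/[CH2:8]C(C)=O>>CC(=O)/[CH:8]=[CH:11]/[OH:1]` is the first reaction and `C[C:9]1(NN)[O:6][O:7]1>>C/[C:9](NN)=[O+:6]\[O-:7]` is the second reaction.

The answer starts with the bonds. The first reaction has one bond that forms and one that breaks. C11-H8 forms and C8-H8 breaks, in the same step. H8 thus passes from C8 to its neighbour C11, and the reaction is a hydrogen shift between two adjacent carbons. Two further bonds change their order in the drawing. C11-O1 drops to a single bond. C11-C8 rises to a double bond.

The second reaction has one bond that breaks and none that forms. C9-O7 breaks. C9-O6 rises to a double bond. The oxygen-oxygen bond is drawn single on both sides of the arrow, and the drawing gives it no change.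

Now the molecules themselves. The reactant of the first reaction is a chain of four carbons. One end of the chain is a methyl group. Next to it stands a carbonyl carbon with its oxygen, and these two carbons make up an acetyl group. The acetyl group sits on C8. C8 also bears two hydrogens, and H8 is one of them. The chain ends at C11, which bears no hydrogen and is drawn with a formal negative charge. O1 is joined to C11 by a double bond, carries one hydrogen and is drawn with a formal positive charge. The molecule is neutral overall, with a pair of formal charges on neighbouring atoms.

The product of the first reaction has the same atoms in a new arrangement. The acetyl group stays on C8, which now bears one hydrogen. C8 and C11 are joined by a double bond. C11 carries the former H8 and the hydroxyl group of O1, and neither formal charge remains. The product is an enol, with its carbon-carbon double bond attached to the ketone carbonyl. The acetyl group is drawn alike on both sides of the arrow. What is there at the end that was absent at the start is a carbon-carbon double bond and a hydrogen on the chain's end carbon.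

The reactant of the second reaction contains a three-membered ring of one carbon and two oxygens, a dioxirane. C9 is the ring carbon, and O6 and O7 are its two oxygens. Outside the ring C9 bears two groups: a methyl group and a hydrazinyl group. The hydrazinyl group is a chain of two nitrogens, with one hydrogen on the nitrogen bound to C9 and two hydrogens on the terminal nitrogen. No atom of the reactant carries a formal charge.

In the product of the second reaction the ring is gone. C9 keeps its methyl and hydrazinyl groups and is joined to O6 by a double bond. O7 is bound to O6 alone, at the end of an open chain. O6 is drawn with a formal positive charge and O7 with a formal negative charge. The product is a carbonyl oxide, neutral overall.

The two drawings can now be laid side by side. Both reactants have six heavy atoms: four carbons and two oxygens in the first reaction, two carbons, two nitrogens and two oxygens in the second reaction. Nitrogen appears in the second reaction alone. A ring appears in the second reaction alone, and it is open at the end. The formal charges run in opposite directions: the first reaction starts with a pair of them and ends with none, and the second reaction starts with none and ends with a pair. In each reaction one carbon ends with a double bond that it lacked to that partner at the start. In the first reaction that partner is a carbon, in the second reaction an oxygen. Set beside each other as drawn, one or more of the bonds that form or break in the first reaction end at a hydrogen atom, in the second reaction none does; both start from one molecule and end as one; the two are paired because their electronic barriers lie within 5.0 kcal/mol, their heavy atoms within three, they share no molecule and are not of one class.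

Bonds to hydrogen can be counted straight off the drawings. The reactant of the first reaction has three on the methyl group, two on C8 and one on O1, six in all. Its product has three on the methyl group, one on C8, one on C11 and one on O1, again six. The reactant of the second reaction has three on the methyl group and three on the hydrazinyl group, also six, and its product has the same six.

Each barrier is counted from the minimum at the reactant end of the path; all stand at ωB97M-V/def2-TZVP on geometries from B3LYP-D3(BJ)/def2-SVP in the gas phase. Temperature 298.15 K; zero-point and thermal terms from a frequency calculation at B3LYP-D3(BJ)/def2-SVP.

For the first reaction, in kcal/mol: 22.6 in electronic energy, 20.4 with zero-point energy, 20.1 as an enthalpy, 21.0 as a free energy (harmonic, 1 atm), 20.7 as a free energy (low modes after Grimme, 1 M). The second reaction's barrier in kcal/mol: electronic energy 25.7; with zero-point energy 24.9; enthalpy 24.8; free energy (harmonic, 1 atm) 25.1; free energy (low modes after Grimme, 1 M) 25.0.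

Each drawing keeps all of its atoms in one molecule from left to right. A move of the standard state from 1 atm to 1 M changes neither free-energy barrier: one species goes in and one saddle point comes out in each reaction. What is left of the last step once the standard state is set aside, -0.3 in the first reaction and -0.1 kcal/mol in the second, is the low modes' treatment after Grimme.

In electronic energy the second reaction's barrier is the higher by 3.1 kcal/mol, in free energy (low modes after Grimme, 1 M) by 4.3 kcal/mol: the gap has grown by 1.2 kcal/mol. Zero-point energy changes the first reaction's barrier less the second's by -1.4, the step to enthalpy by -0.2, the step to free energy by +0.6 and the last step by -0.2 kcal/mol: -1.2 kcal/mol in all, from -3.1 kcal/mol in electronic energy to -4.3 kcal/mol in free energy (low modes after Grimme, 1 M); a plus raises the first reaction's barrier against the second's. No other step moves the gap as far as zero-point energy does; that step leads in 74 of every 100 pairs of this kind (a hydrogen at the changing bonds in one reaction alone; both from one molecule to one) drawn as this one is, computed alike, in which one step leads at all; the parts of zero-point energy and of the step to free energy have opposite signs. With zero-point energy the first reaction's barrier changes by -2.2 and the second reaction's by -0.8 kcal/mol: the lower step, by 1.4 kcal/mol, is the first reaction's.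

C8-H8, the bond that breaks in the hydrogen shift, joins H8 to C8, the carbon that bears the acetyl group. Above 2,500 cm-1 the first reaction has six modes in the reactant and five at the saddle point, the second six and six; in both the first count equals the number of bonds to hydrogen atoms; in the first reaction one bond to hydrogen breaks, C8-H8, and one such mode is missing at the saddle point; in the second reaction none breaks and none is missing. Across the two drawings, the first reaction's zero-point step has -4.1 from the modes above 2,500 cm-1 and +1.9 kcal/mol from all other modes together, the second's 0.0 and -0.8 kcal/mol: the part of the modes above 2,500 cm-1 is the lower in the first reaction, by 4.1 kcal/mol. For this pair of a hydrogen shift and a ring opening, as in 79 of 100 pairs of this kind, the reaction with a hydrogen among the atoms whose bonds form or break has the lower zero-point step; this share is counted over all pairs of the kind, and asks only which zero-point step is the lower. The modes above 2,500 cm-1 are the stretches of the bonds to hydrogen; in the first reaction the hydrogen whose bond breaks has no such stretch at the saddle point, and that stretch's zero-point energy comes off the barrier; of the 4.1 kcal/mol that the modes above 2,500 cm-1 put between the two zero-point steps, all other modes together take back 2.7 kcal/mol.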